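Every bond survives this step, and the thiophene ring keeps its methyl ester, its fluorophenyl group and its amide nitrogen in place. The molecule is `COC(=O)[c:2]1cc(s[c:3]1[NH:4][C:7](=[O:6])[CH2:1]Cl)-c1ccc(F)cc1`. The motion is a turn around the carbon-nitrogen bond in an N-aryl amide. N4 carries H4 and links C3 of the thiophene ring to C7, the carbonyl carbon. C7 holds O6 and C1, the chloromethyl carbon. On the ring, C2 stands beside C3 and bears the ester, the sulfur lies on the other side of C3, and the fluorophenyl group sits on the next carbon beyond the sulfur. The source of geometries and energies is OrbMol v2, a neural network potential. The drawing settles the connections and leaves the shape open. Which group faces O6 at each end of the turn? How far does the turning carry H4 and C3 out of the carbonyl plane? Does N4 keep its three bonds in one plane, or does it fold? What becomes of the bond lengths around C7, and does the chloromethyl group stay still? How much energy does the passage cost, and where does it end?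

The ends come first. In the form it leaves C3 stands on the side of O6, and in the form it reaches H4 does. The passage between them runs through these shapes. At the saddle point the torsion angle O6-C7-N4-H4 comes to 59°; it is about 180° in the form it leaves and about 15° in the form it reaches. The torsion O6-C7-N4-C3 goes from about 0° through -74° at the saddle to about 180°. At the saddle point C3 and H4 straddle the carbonyl plane and lean toward O6. At the transition state the angle sum at N4 comes to about 345°; it is 360° in the form it leaves and 358° in the form it reaches. The tilt about C3-N4, counted from flat, moves from about 0° through about 35° in the transition structure to about 30°. At the transition state C7-N4 comes to 1.44 Å; it is 1.35 Å in the form it leaves and 1.38 Å in the form it reaches. C7-O6 is 1.22 Å in the form it leaves, 1.20 Å at the saddle and 1.21 Å in the form it reaches. At the saddle point C7-C1 measures 1.51 Å; it is 1.52 Å in the form it leaves and 1.52 Å in the form it reaches. C7-C1 turns as well on the way. OrbMol v2 approximates ωB97M-V with def2-TZVPD. The energy profile comes from these same geometries. The scale is gas-phase electronic energy, from the starting minimum. The passage carries a 20.8 kcal/mol barrier. A single starting conformer underlies the barrier. The end lies 9.1 kcal/mol above the start, which leaves a return barrier of 11.7 kcal/mol. Only one of the two ways over the top was followed.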